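The bonds that must break in `CC(C)(C)[C@@H:3]1[CH2:1][N:4](C)[C:9]1=O>>C[N:4]=[C:9]=O.CC(C)(C)[CH:3]=[CH2:1]` are C3-C9 and C1-N4, two opposite sides of one ring. As drawn, from left to right, this step is a [2+2] cycloreversion of a beta-lactam to an alkene and an isocyanate. The reactant is a four-membered ring of N4, C1, C3 and C9. N4 is an amide nitrogen: it carries a methyl group and is bonded to the carbonyl carbon C9 and to the methylene carbon C1. C9 bears the carbonyl oxygen outside the ring. C3, the one stereocentre, carries a tert-butyl group and one hydrogen. The two remaining ring bonds, C3-C1 and N4-C9, are drawn single in the reactant. Each of them rises to a double bond in the products. The new C3-C1 double bond makes the alkene, with C1 as its methylene end and C3 bearing the tert-butyl group and one hydrogen. The new N4-C9 double bond makes methyl isocyanate, in which C9 is doubly bonded to both N4 and oxygen, and N4 bears the methyl group. Geometries from B3LYP-D3(BJ)/def2-SVP; on them electronic energies in the gas phase, barriers from the reactant at its lowest located minimum. This step's barrier reads 59.6 kcal/mol at B3LYP-D3(BJ)/def2-SVP and 54.8 kcal/mol at B3LYP-D3(BJ)/def2-TZVP, a move by -4.8 kcal/mol. In its class, 43 steps computed alike, the same change comes to -4.8 kcal/mol in the median and to between -5.3 kcal/mol and -4.2 kcal/mol in eight of ten: this step lies inside that span. For a next step computed alike expect the barrier at B3LYP-D3(BJ)/def2-TZVP within 0.6 kcal/mol of its barrier at B3LYP-D3(BJ)/def2-SVP plus the class's median: of the steps counted, eight of ten or more bear that out. This step's own barriers, 59.6 kcal/mol at B3LYP-D3(BJ)/def2-SVP and 54.8 kcal/mol at B3LYP-D3(BJ)/def2-TZVP, differ by 4.8 kcal/mol; once the median is added the distance is 0.0 kcal/mol (the sum: 54.8 kcal/mol): within the allowance. This step belongs to the 43 steps counted.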